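`Brc1ccc(/[CH:8]=[CH:5]/[CH2:6][O:2][CH:7]=[CH2:9])cc1`

A para-bromophenyl group sits on C8, one end of the C8-C5 double bond of the ether `Brc1ccc(/[CH:8]=[CH:5]/[CH2:6][O:2][CH:7]=[CH2:9])cc1`. C8 also bears one hydrogen, and C5 bears one hydrogen and the methylene carbon C6. As drawn, the aryl group and C6 lie trans across that double bond. C6 carries two hydrogens and is joined to the ether oxygen O2. On the other side of O2 stands a vinyl group: C7, with one hydrogen, is bonded to O2 and doubly bonded to the terminal methylene carbon C9. The bromine sits on the ring carbon para to the attachment point of C8, outside the reacting atoms. Read from end to end, C8, C5, C6, O2, C7 and C9 form an unbranched chain of six atoms, with a double bond at each end.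

In one step, the two ends of this chain join as the new bond C9-C8 forms, while O2-C6 breaks in the middle of the chain. In the same step, C7-O2 and C6-C5 each rise to a double bond, and C9-C7 and C5-C8 each drop to a single bond. At the transition state the reacting atoms form a ring of six atoms, in the shape of a chair.

The product `Brc1ccc([C@@H:8]([CH2:9][CH:7]=[O:2])[CH:5]=[CH2:6])cc1` is an isomer of the reactant and an aldehyde. C7 keeps its hydrogen and is now the carbonyl carbon, with O2 as the carbonyl oxygen, and C9 is a methylene group between C7 and C8. C5 and C6 now make up a vinyl group, with C6 as its terminal methylene carbon. C8 keeps the aryl group and its hydrogen and also bears that vinyl group and the arm that ends in the aldehyde. With four different groups on it, C8 is a stereocentre, drawn with one configuration.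

For this reaction's class there is a card, counted over 55 reactions that we computed ourselves; as drawn, each is a Claisen-type [3,3]-sigmatropic rearrangement of an allyl vinyl or allyl aryl ether, sulfide or amine, and each has a path that joins its two ends; all of them are computed here along the path that passes through a chair-shaped saddle point, start from a 6-substituted allyl vinyl ether, and vary in the (E) group on the end carbon of the allyl part. A barrier counts from the minimum at the reactant end of the path; all energies are electronic, at ωB97M-V/def2-TZVP//B3LYP-D3(BJ)/def2-SVP in the gas phase. The card's barriers have a median of 31.7 kcal/mol; eight of ten lie between 31.0 kcal/mol and 32.4 kcal/mol. With each member left out in turn, the median of the others misses its barrier by 0.4 kcal/mol on the mean and comes within two kcal/mol for 100% of them. Left out in its turn, this reaction is given 31.7 kcal/mol. The calculation gives a barrier of 31.8 kcal/mol. Among the card's barriers this one lies inside the span that holds eight of ten. At 0.1 kcal/mol too low, the estimate's miss is smaller than the card's mean error of 0.4 kcal/mol. At the saddle point, C9-C8: between 2.33 Å and 2.39 Å in eight of ten of the card's reactions, 2.37 Å by the card's estimate, 2.39 Å in the calculation; O2-C6: between 1.92 Å and 2.02 Å in eight of ten of the card's reactions, 1.97 Å by the card's estimate, 2.00 Å in the calculation. Judged by how far the bond changes have come, the transition state is central.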